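What do the drawn structures say about this step? In `Cl[c:2]1cc[c:3]([O:8][CH2:1][CH:9]=[CH2:11])[cH:4][cH:7]1` the ring carbon C3 carries the ether oxygen O8, and O8 is bonded to the methylene carbon C1 of an allyl group. C1 is joined to C9, and C9 to the terminal methylene carbon C11. Next to C3 in the ring sits C4, which bears a hydrogen. Beyond C4 comes C7, also with a hydrogen, and then C2, the carbon that holds the chlorine atom.

Which bonds must change to reach `Cl[C:2]1=[CH:7][C@H:4]([CH2:11][CH:9]=[CH2:1])[C:3](=[O:8])C=C1`? C4-C11 forms and O8-C1 breaks. C3-O8 rises to a double bond, as does C1-C9, while C9-C11 drops to a single bond. The allyl group has thus turned end for end: it was tied to oxygen through C1 and is now tied to carbon through C11. C4 has become a stereocentre with four single bonds, and the six-membered carbon ring is drawn as a dienone. At the saddle point the reacting atoms form a ring of six atoms, in the boat shape.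

What has to be settled ahead of any energy? The convention: what follows is electronic energy at B3LYP-D3(BJ)/def2-SVP in the gas phase wherever nothing else is named, with each barrier counted from the reactant at its lowest located minimum. The saddle point and the minima on both sides were optimised there, and every other level is a single point on those structures.

How high is the barrier, and how does the number depend on the level named beside it? The calculation gives this: keeping the structures of the saddle point and of the minima on both sides as B3LYP-D3(BJ)/def2-SVP gave them, the barrier in electronic energy above the reactant at its lowest located minimum in the gas phase is 38.1 kcal/mol at B3LYP-D3(BJ)/def2-SVP, 41.0 kcal/mol at B3LYP/def2-SVP and 35.8 kcal/mol at B3LYP-D3(BJ)/def2-TZVP.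

What does the step cost or return overall? At the geometry's own level the calculation gives a reaction energy of 11.3 kcal/mol in electronic energy between the separate, relaxed molecules of the two sides at B3LYP-D3(BJ)/def2-SVP in the gas phase. The next level in order yields a reaction energy of 11.7 kcal/mol in electronic energy between the separate, relaxed molecules of the two sides at B3LYP/def2-SVP//B3LYP-D3(BJ)/def2-SVP in the gas phase. The remaining level yields a reaction energy of 10.4 kcal/mol in electronic energy between the separate, relaxed molecules of the two sides at B3LYP-D3(BJ)/def2-TZVP//B3LYP-D3(BJ)/def2-SVP in the gas phase.

How does each barrier stand against that of the geometry's own level? According to the calculation, going from B3LYP-D3(BJ)/def2-SVP to B3LYP/def2-SVP//B3LYP-D3(BJ)/def2-SVP, in electronic energy in the gas phase, raises the barrier, counted from the reactant at its lowest located minimum, by 2.9 kcal/mol. For the other level, going from B3LYP-D3(BJ)/def2-SVP to B3LYP-D3(BJ)/def2-TZVP//B3LYP-D3(BJ)/def2-SVP, in electronic energy in the gas phase, lowers the barrier, counted from the reactant at its lowest located minimum, by 2.3 kcal/mol.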